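`COC(=O)C[S@:1](=[O:5])[S:8][CH3:4]`

Five reacting atoms make up the ring at the saddle point of this step: S1, O5, H4, C4 and S8. The step as drawn runs `COC(=O)C[S@:1](=[O:5])[S:8][CH3:4]>>COC(=O)C[S:1][OH:5].[S:8]=[CH2:4]`. As drawn, from left to right, this step is a syn elimination of a thiosulfinate over five centres, giving a thiocarbonyl compound and a sulfenic acid.

Which bonds must change on the way across? In the drawn structures, H4-C4 breaks and H4-O5 forms, and the hydrogen passes from the methyl carbon to the oxygen on S1. S8-S1 breaks as well, and the two sulfur atoms part. C4-S8 rises to a double bond in the thiocarbonyl compound `C=S`, while S1-O5 drops to a single bond in the sulfenic acid `COC(=O)CSO`.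

Where do the structures of this path come from? The saddle point and the minima on both sides were optimised at B3LYP-D3(BJ)/def2-SVP, and every other level here is a single point on those geometries.

How high is the saddle point at the level of the optimisation, and what does the reaction energy come to? Unless the sentence names something else, read every energy as electronic energy at B3LYP-D3(BJ)/def2-SVP in the gas phase and every barrier as measured from the reactant at its lowest located minimum. The step faces a barrier that comes to 16.8 kcal/mol in electronic energy above the reactant at its lowest located minimum at B3LYP-D3(BJ)/def2-SVP in the gas phase. Beside it stands an 18.4 kcal/mol reaction energy in electronic energy between the separate, relaxed molecules of the two sides at B3LYP-D3(BJ)/def2-SVP in the gas phase.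

What does another basis set make of these structures? The single point at B3LYP-D3(BJ)/6-31G(d) yields a barrier that comes to 21.9 kcal/mol in electronic energy above the reactant at its lowest located minimum at B3LYP-D3(BJ)/6-31G(d)//B3LYP-D3(BJ)/def2-SVP in the gas phase. With it comes a 21.1 kcal/mol reaction energy in electronic energy between the separate, relaxed molecules of the two sides at B3LYP-D3(BJ)/6-31G(d)//B3LYP-D3(BJ)/def2-SVP in the gas phase. Set against B3LYP-D3(BJ)/def2-SVP, B3LYP-D3(BJ)/6-31G(d)//B3LYP-D3(BJ)/def2-SVP raises the barrier, counted from the reactant at its lowest located minimum, by 5.1 kcal/mol; both barriers are in electronic energy in the gas phase.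

What is left with that basis set at B3LYP/6-31G(d)? This single point yields a barrier that comes to 22.6 kcal/mol in electronic energy above the reactant at its lowest located minimum at B3LYP/6-31G(d)//B3LYP-D3(BJ)/def2-SVP in the gas phase. The two sides stand apart by way of a 14.5 kcal/mol reaction energy in electronic energy between the separate, relaxed molecules of the two sides at B3LYP/6-31G(d)//B3LYP-D3(BJ)/def2-SVP in the gas phase. Set against B3LYP-D3(BJ)/def2-SVP, B3LYP/6-31G(d)//B3LYP-D3(BJ)/def2-SVP raises the barrier, counted from the reactant at its lowest located minimum, by 5.8 kcal/mol; both barriers are in electronic energy in the gas phase.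

What comes out at M06-2X/def2-TZVP? The saddle point now carries a barrier that comes to 25.7 kcal/mol in electronic energy above the reactant at its lowest located minimum at M06-2X/def2-TZVP//B3LYP-D3(BJ)/def2-SVP in the gas phase. The calculation pairs it with a 21.0 kcal/mol reaction energy in electronic energy between the separate, relaxed molecules of the two sides at M06-2X/def2-TZVP//B3LYP-D3(BJ)/def2-SVP in the gas phase. Set against B3LYP-D3(BJ)/def2-SVP, M06-2X/def2-TZVP//B3LYP-D3(BJ)/def2-SVP raises the barrier, counted from the reactant at its lowest located minimum, by 8.9 kcal/mol; both barriers are in electronic energy in the gas phase.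

And at ωB97M-V/def2-TZVP, the last level to ask about? Here the step has a barrier that comes to 28.0 kcal/mol in electronic energy above the reactant at its lowest located minimum at ωB97M-V/def2-TZVP//B3LYP-D3(BJ)/def2-SVP in the gas phase. Next to it stands a 22.2 kcal/mol reaction energy in electronic energy between the separate, relaxed molecules of the two sides at ωB97M-V/def2-TZVP//B3LYP-D3(BJ)/def2-SVP in the gas phase. Set against B3LYP-D3(BJ)/def2-SVP, ωB97M-V/def2-TZVP//B3LYP-D3(BJ)/def2-SVP raises the barrier, counted from the reactant at its lowest located minimum, by 11.2 kcal/mol; both barriers are in electronic energy in the gas phase.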